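Let us start from what is drawn. The ylide `C/[N+:4]([CH2-:2])=[CH:3]/C#N` has a bare methylene end at C2, a methyl group on N4, and a cyano group on C3. The alkyne `CC(C)(C)[C:1]#[CH:6]` carries a tert-butyl group on C1 and a hydrogen on C6. C3-C1 forms and C2-C6 forms, and the product `CC(C)(C)[C:1]1=[CH:6][CH2:2][N:4](C)[C@@H:3]1C#N` is a five-membered ring.

What would one say with no computer at hand? The forecaster reasoned that the cyano group should calm the dipole, and that the alkyne would offer no acceptor group to polarise the pairing. It reasoned that the tert-butyl carbon would have to meet the cyano-bearing carbon, which should add something to the climb. For the reaction energy the forecaster argued that two pi bonds would be traded for two sigma bonds in a relaxed ring, and that the ylide would shed its separated charges.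

Now we need a convention: barriers are counted from the separated molecules; unless something else is named they are given in electronic energy, in the gas phase, at ωB97M-V/def2-TZVP//B3LYP-D3(BJ)/def2-SVP. On that footing the saddle point comes with a 4.3 kcal/mol barrier in electronic energy above the separated molecules at ωB97M-V/def2-TZVP//B3LYP-D3(BJ)/def2-SVP in the gas phase. As to the height of the climb, the blind forecast of 14.0 kcal/mol for the barrier in electronic energy above the separated molecules at ωB97M-V/def2-TZVP//B3LYP-D3(BJ)/def2-SVP in the gas phase lies 9.7 kcal/mol over the calculated value. The two sides of the equation are linked by a -76.2 kcal/mol reaction energy in electronic energy between the separate, relaxed molecules of the two sides at ωB97M-V/def2-TZVP//B3LYP-D3(BJ)/def2-SVP in the gas phase. The blind forecast of -50.0 kcal/mol for the reaction energy in electronic energy between the separate, relaxed molecules of the two sides at ωB97M-V/def2-TZVP//B3LYP-D3(BJ)/def2-SVP in the gas phase lies 26.2 kcal/mol over the calculated value.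

So what else can this same saddle point be called? We walk through the kinds of energy. With zero-point energy we write a 5.6 kcal/mol barrier in electronic energy with zero-point energy above the separated molecules at ωB97M-V/def2-TZVP//B3LYP-D3(BJ)/def2-SVP in the gas phase. The enthalpy version is a 5.0 kcal/mol barrier in enthalpy above the separated molecules at ωB97M-V/def2-TZVP//B3LYP-D3(BJ)/def2-SVP in the gas phase. Next comes the free energy, an 18.2 kcal/mol barrier in free energy (harmonic, 1 atm) above the separated molecules at ωB97M-V/def2-TZVP//B3LYP-D3(BJ)/def2-SVP in the gas phase. Treating the low modes differently, we get an 18.5 kcal/mol barrier in free energy (low modes after Grimme, 1 atm) above the separated molecules at ωB97M-V/def2-TZVP//B3LYP-D3(BJ)/def2-SVP in the gas phase. The standard state of a free energy says at which pressure or concentration every species is taken, and for dissolved species the usual choice is a concentration of one mole per litre. Changing that state on our board leaves a 16.6 kcal/mol barrier in free energy (low modes after Grimme, 1 M) above the separated molecules at ωB97M-V/def2-TZVP//B3LYP-D3(BJ)/def2-SVP in the gas phase.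

Then the question of the starting point. The two partners form a complex on the way in, and from it the calculation has a 9.1 kcal/mol barrier in electronic energy above the complex of the two partners at ωB97M-V/def2-TZVP//B3LYP-D3(BJ)/def2-SVP in the gas phase. In free energy that same zero yields an 11.7 kcal/mol barrier in free energy (low modes after Grimme, 1 atm) above the complex of the two partners at ωB97M-V/def2-TZVP//B3LYP-D3(BJ)/def2-SVP in the gas phase.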